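`Br[C:2](=[CH2:6])[CH:9]=[O:4].CO[C:7](OC)=[CH2:3]`

Two bonds have to be made, C6-C7 and O4-C3, and none broken outright, in this reaction: `Br[C:2](=[CH2:6])[CH:9]=[O:4].CO[C:7](OC)=[CH2:3]>>CO[C:7]1(OC)[CH2:6][C:2](Br)=[CH:9][O:4][CH2:3]1`. As drawn, from left to right, this step is a hetero-Diels-Alder reaction of a heterodiene with an alkene. The heterodiene is `[CH2:6]=[C:2](Br)[CH:9]=[O:4]`, an aldehyde: the carbonyl carbon C9 is double-bonded to O4 and singly bonded to C2, and C2 carries a bromine and a terminal methylene, C6. The alkene is `[CH2:3]=[C:7](OC)OC`: C7 bears two methoxy groups and is double-bonded to the methylene carbon C3. C6 of the heterodiene bonds to C7 of the alkene, and the aldehyde oxygen O4 bonds to C3. The C6-C2 bond drops to a single bond, C2-C9 rises to a double bond, C9-O4 drops to a single bond and C7-C3 drops to a single bond. The product `CO[C:7]1(OC)[CH2:3][O:4][CH:9]=[C:2](Br)[CH2:6]1` has a new six-membered ring with O4 as its one oxygen. In that ring C7 bears both methoxy groups and sits between the methylene carbons C6 and C3, while C2 bears the bromine and is double-bonded to C9, which carries one hydrogen and O4. In this class two molecules meet at the saddle point; level, geometries and harmonic frequencies: B3LYP-D3(BJ)/def2-SVP; ideal gases, 298.15 K, 1 atm each; barriers count from the separated molecules. Zero-point energy, thermal enthalpy and entropy all change on the way up; the first two changes, and minus the temperature times the third, make the electronic barrier a free energy of activation. This step's barrier is 27.2 kcal/mol in electronic energy and 43.0 kcal/mol in free energy: a correction of +15.8 kcal/mol. Taken alone the entropy term amounts to +15.1 kcal/mol; joining two freely moving molecules into one unit at the saddle point trades translation and rotation for vibration. Among 153 steps of this class the correction runs from +13.8 kcal/mol to +15.5 kcal/mol in four cases of five, with +14.6 kcal/mol as its median; the step told here lies over that range. A margin of 0.9 kcal/mol around the electronic barrier plus 14.6 kcal/mol took in at least four in five of these steps: keep it for a further step. On this step the rule predicts 41.8 kcal/mol, the calculation finds 43.0 kcal/mol, 1.2 kcal/mol away, outside the margin. With the geometries unchanged, a better level, ωB97M-V/def2-TZVP, gives this step an electronic barrier of 35.9 kcal/mol.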